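Read the drawing first: `CO[C:6]1=[CH:7][CH:8]=[CH:3]C1.CCC[CH:9]=[O:1]>>CCC[C@H:9]1[C@@:6]2(OC)C[C@H:3]([CH:8]=[CH:7]2)[O:1]1`. You have the ring diene `CO[C:6]1=[CH:7][CH:8]=[CH:3]C1`, with a methoxy group on C6 at one end of the diene and C3 at the other. Its partner is the aldehyde `CCC[CH:9]=[O:1]`, and the propyl group sits on the carbonyl carbon C9. Two bonds form, C6-C9 and C3-O1. Along the way C7-C8 rises to a double bond, and C6-C7, C8-C3 and C9-O1 each drop to a single bond. Now swap the propyl group for difluoromethyl, and the partner becomes `[O:1]=[CH:9]C(F)F`. Where does the change sit? On C9 itself, an atom of the forming bond C6-C9. Both transition states are exo, with the reacting atoms in a ring of six.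

What should that swap do? The forecaster reasoned that the methoxy group would make the ring strongly nucleophilic, so the barrier should hang on how electrophilic C9 would become. It reasoned that difluoromethyl would pull density away from C9 and lower the carbonyl's empty orbital. It thought a propyl group would do the opposite. The forecaster expected the difluoromethyl member to have the lower barrier and guessed a size for the gap.

Energies are given in electronic energy at ωB97M-V/def2-TZVP//B3LYP-D3(BJ)/def2-SVP in the gas phase and a barrier is counted from the separated molecules, unless something else is named. The blind forecast that the difluoromethyl member would have the lower barrier holds: the barrier in electronic energy above the separated molecules at ωB97M-V/def2-TZVP//B3LYP-D3(BJ)/def2-SVP in the gas phase for the difluoromethyl member, 18.2 kcal/mol, is lower than that for the propyl member, 25.7 kcal/mol. On the size of the gap, the blind forecast of 4.0 kcal/mol for the gap by which the difluoromethyl member would lie below the other, both barriers taken in electronic energy above the separated molecules at ωB97M-V/def2-TZVP//B3LYP-D3(BJ)/def2-SVP in the gas phase, came out 3.5 kcal/mol too small. Taking the propyl member as your reference, the barrier in electronic energy above the separated molecules at ωB97M-V/def2-TZVP//B3LYP-D3(BJ)/def2-SVP in the gas phase of the propyl member lies 7.5 kcal/mol above that of the difluoromethyl member.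

Now look inside the two transition states. By bond order is meant the Wiberg bond order in the IAO basis, by charge the IAO charge, at B3LYP-D3(BJ)/def2-SVP. Start at C9, the atom that carries the change. What charge sits there? The charge on C9 at the transition state of the difluoromethyl member, 0.08 e, is more negative than that at the transition state of the propyl member, 0.13 e. And how far have C6-C9 and C3-O1 come, and what of C6, C3 and O1? The two members are about the same in the mean share of their change in bond order that the two forming bonds have made, the charge on C6, the charge on C3, the charge on O1 and the synchronicity, all at the transition state. Where does each transition state sit on the path? The transition state is central in both members.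

Where does the step end? The propyl member ends at `CCC[C@@H]1O[C@H]2C=C[C@]1(OC)C2`, the difluoromethyl member at `CO[C@@]12C=C[C@@H](C1)O[C@H]2C(F)F`. In energy, the reaction energy in electronic energy between the separate, relaxed molecules of the two sides at ωB97M-V/def2-TZVP//B3LYP-D3(BJ)/def2-SVP in the gas phase for the propyl member, -7.5 kcal/mol, is higher than that for the difluoromethyl member, -13.8 kcal/mol. A second pair of barriers remains for you to weigh: the barrier in electronic energy above the separated molecules at B3LYP-D3(BJ)/def2-SVP in the gas phase for the propyl member, 22.3 kcal/mol, is higher than that for the difluoromethyl member, 13.3 kcal/mol.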